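The bonds made and broken in `C[S@+:3]([CH-:4]C1CC1)[C:9](C)(C)[CH3:1]>>C[S:3][CH2:4]C1CC1.C[C:9](C)=[CH2:1]` are H1-C4, H1-C1 and C9-S3. The step drawn here, read from left to right, is an alpha',beta elimination of a free sulfonium ylide over five centres, the ylide carbon taking the beta hydrogen, giving an alkene and a sulfide.

The left side is one molecule, the ylide `C[S@+:3]([CH-:4]C1CC1)[C:9](C)(C)[CH3:1]`. S3 carries the formal positive charge and is drawn with a defined configuration; its three carbon partners are a methyl group, C4 and C9. C4 carries the formal negative charge, one hydrogen and a cyclopropyl ring. C9 holds two methyl groups and C1, which makes it the hub of a tert-butyl group, and C1 is a methyl carbon with H1 among its hydrogens.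

The right side is two molecules, neither with a formal charge. The sulfide `C[S:3][CH2:4]C1CC1` has S3 joined to a methyl group and to C4, which is now a methylene carbon between S3 and the cyclopropyl ring. The alkene `[CH2:1]=[C:9](C)C` is isobutene, with two methyl groups on C9 and C1 as its methylene end.

H1 passes from C1 to C4: H1-C4 is the new bond on the product side, and H1-C1 breaks. C9-S3 breaks as well, and this separates the tert-butyl carbon from the sulfur. C1-C9 rises to a double bond.

Reaction energies are differences between the separate, relaxed molecules of the two sides; one set of geometries, optimised at B3LYP-D3(BJ)/def2-SVP, serves both levels; electronic energies in the gas phase are used throughout. From B3LYP-D3(BJ)/def2-SVP to B3LYP-D3(BJ)/def2-TZVP this step's reaction energy goes from -31.1 kcal/mol to -30.1 kcal/mol; that is a shift of +1.0 kcal/mol. For this class (62 counted steps), shifts run from +0.6 kcal/mol to +2.6 kcal/mol in eight cases of ten, with a median of +1.6 kcal/mol; this step is among those counted and lies inside that span. As to a further step of the class, add 1.6 kcal/mol to the value at B3LYP-D3(BJ)/def2-SVP, and the result estimates that step's reaction energy at B3LYP-D3(BJ)/def2-TZVP, usually to within 1.0 kcal/mol (how far that span reaches from its median); the margin tells how well the one level can stand in for the other in this class, not how accurate either is; 1.0 kcal/mol of margin on a median of 1.6 kcal/mol is more than half: what carries to a further step is the direction of the shift more than its size. Worked on this step, -31.1 kcal/mol plus 1.6 kcal/mol makes -29.5 kcal/mol, against -30.1 kcal/mol at B3LYP-D3(BJ)/def2-TZVP; the two values lie 0.6 kcal/mol apart, inside the margin; if the 1.6 kcal/mol is left out, the gap comes to 1.0 kcal/mol.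

How often such an estimate holds was counted on some computed cases of the class; for further cases it may hold less often.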